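In `O=[C:3]1[CH2:2][C@:9](c2ccccc2)(c2ccncc2)[O:8]1` the carbon C9 bears a phenyl group and a pyridine ring attached through the carbon opposite its nitrogen, and it is also bonded to the ring oxygen O8 and the methylene carbon C2. C2 holds two hydrogens and no other substituent, and it links C9 to the carbonyl carbon C3, which is bonded to O8 and to the exocyclic carbonyl oxygen. The molecule is a lactone with one four-membered ring, and the two aryl groups are its only other rings. C9 is a stereocentre as drawn, with four different groups on it. The step as drawn is `O=[C:3]1[CH2:2][C@:9](c2ccccc2)(c2ccncc2)[O:8]1>>O=[C:3]=[O:8].c1ccc([C:9](c2ccncc2)=[CH2:2])cc1`. One molecule gives two, and every atom of the lactone ends in one of them. C2-C3 and C9-O8 break, and these two bonds share no atom, so the ring opens at two opposite sides. C2-C9 rises to a double bond, so C2 becomes the terminal methylene and C9 the aryl-bearing carbon of the alkene `[CH2:2]=[C:9](c1ccccc1)c1ccncc1`. O8-C3 rises to a double bond, so C3, already holding the exocyclic oxygen, ends as the central carbon of carbon dioxide `O=[C:3]=[O:8]`. Both cuts are needed: with C2-C3 broken and C9-O8 intact, the carbon dioxide unit remains tied to C9 through O8; with C9-O8 broken and C2-C3 intact, it remains tied to C2. All four bonds of the lactone ring therefore change, while the bonds from C9 to the two aryl groups stay in place. The stereocentre at C9 is gone in the alkene, where C9 bears a double bond and the two aryl groups. No structure was relaxed in a solvent: each number there rests on single points at the gas-phase geometries and is set against the gas phase; energies are electronic, at B3LYP-D3(BJ)/def2-SVP, the barrier counted from the minimum at the reactant end of the path; 0.5 kcal/mol or less counts as about the same. The calculation finds a barrier of 28.9 kcal/mol in the gas phase for this step. With the conductor-like model, acetonitrile lowers the barrier by 5.6 kcal/mol; toluene lowers it by 2.9 kcal/mol. With SMD, acetonitrile lowers the barrier by 4.7 kcal/mol; toluene lowers it by 2.3 kcal/mol. Between the conductor-like model and SMD the barrier differs most for acetonitrile: by 0.9 kcal/mol, SMD's being the higher. Charges are IAO charges. The labelled atoms are the methylene carbon C2, the carbonyl carbon C3, the ring oxygen O8 and the aryl-bearing carbon C9; at them C2-C3 and C9-O8 break, C2-C9 rises to a double bond and O8-C3 rises to a double bond. The labelled atoms bear 0.22 e more charge, whatever its sign, at the transition state than at the reactant end of the path. Take 100 steps computed alike whose labelled atoms bear over 0.10 e more charge, signs aside, at the transition state: acetonitrile in the conductor-like model lowers the barrier in 64 of them, leaves it about the same in 21 and raises it in 15; this step is among the 64 with the lower barrier; in SMD acetonitrile lowers this step's barrier. B3LYP-D3(BJ)/def2-SVP puts this step's gas-phase barrier too low: on the same geometries ωB97M-V/def2-TZVP gives 36.4 kcal/mol.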